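`C[Si](C)(C)[C-:7]([CH:1]=[CH2:3])[N+:5](C)=[CH2:8]>>C[Si](C)(C)[C:7]1=[CH:1][CH2:3][CH2:8][N:5]1C`

`C[N+:5]([C-:7](c1cccc([N+](=O)[O-])c1)[CH:1]=[CH2:3])=[CH2:8]>>C[N:5]1[C:7](c2cccc([N+](=O)[O-])c2)=[CH:1][CH2:3][CH2:8]1`

Taken from left to right as drawn, each of the two reactions is a 1,5-electrocyclisation of a C-vinyl azomethine ylide.

One thing differs between the two structures: the group on C7, a trimethylsilyl group in the trimethylsilyl member and a 3-nitrophenyl group in the 3-nitrophenyl member. Left-hand side, both members: an open-chain ylide. N5 carries a formal plus charge, a methyl group and a double bond to the methylene carbon C8. C7 carries a formal minus charge and is bonded to N5 and to C1, and C1 has a double bond to the terminal methylene carbon C3. Right-hand side, both members: a neutral five-membered ring with one nitrogen in it. Its atoms run N5, C7, C1, C3, C8 and back to N5. The new bond on the right is C8-C3, which forms between the two methylene carbons. N5-C8 drops to a single bond, C1-C3 drops to a single bond, and C7-C1 rises to a double bond. The formal charges on C7 and N5 are gone. On both sides the changed group sits directly on C7, an atom whose bond to C1 changes. In the trimethylsilyl member, silicon is the atom bonded to C7. In the 3-nitrophenyl member, a carbon of the aromatic ring is bonded to C7, and the nitro group lies further off, meta to that carbon.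

Reactants and products keep the structures optimised at B3LYP-D3(BJ)/def2-SVP, where their harmonic frequencies are computed as well; either member's reaction energy is a difference between the reactant and the product, each at its lowest located minimum: right-hand side less left-hand side; two reaction energies within 1.0 kcal/mol of each other are too close to call; otherwise the more negative one is named as the lower; the level B3LYP-D3(BJ)/def2-SVP and the gas phase are common to the four reaction energies; each free energy is that of ideal gases at 1 atm and 298.15 K.

The trimethylsilyl member's reaction energy in electronic energy amounts to -41.0 kcal/mol, the 3-nitrophenyl member's to -37.5 kcal/mol: a difference of 3.5 kcal/mol, and the trimethylsilyl member lies lower.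

Taken in free energy, the reaction energy is -39.1 kcal/mol in the trimethylsilyl member's case and -35.0 kcal/mol in the 3-nitrophenyl member's: the trimethylsilyl member is lower in reaction energy by 4.1 kcal/mol.

The difference, the 3-nitrophenyl member's reaction energy less the trimethylsilyl member's, is itself a reaction energy: that of a formal exchange, the 3-nitrophenyl member's reaction run forwards and the trimethylsilyl member's run backwards.

The trimethylsilyl member's reaction energy shifts by +1.9 kcal/mol between electronic energy and free energy; the 3-nitrophenyl member's shifts by +2.5 kcal/mol; the difference was +3.5 kcal/mol and becomes +4.1 kcal/mol: a change of 0.6 kcal/mol.

For this class the count runs over 154 pairs, which draw on 112 reactions: signs aside, the median is 2.7 kcal/mol for a reaction energy's shift and 0.3 kcal/mol for a difference's change, and 0.8 kcal/mol bounds the change in eight pairs out of ten; a lower member can be named in electronic energy in 132 pairs: in free energy the same member is lower in 125, the other in none, and the call is too close in 7; the pairs counted for the class include this pair.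

For one more pair from the class, estimate the difference in free energy by the one in electronic energy; eight times out of ten the two lie within 0.8 kcal/mol; in 125 of the 132 ranked pairs the lower member stays the same; single reaction energies are shifted at least twice as much, 2.7 kcal/mol against 0.3 kcal/mol in the median; the accuracy of the harmonic treatment is not what these counts test.

For this pair the rule is off by 0.6 kcal/mol, a miss within the 0.8 kcal/mol that covers eight pairs in ten; in electronic energy as in free energy, the lower reaction energy belongs to the trimethylsilyl member.

How often such an estimate holds was counted on some computed cases of the class; for further cases it may hold less often.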